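Question: how does the ring closure of `[H]/N=C(/C=C=C)N(C)C` to `[H]/N=C1/[CH-]C(=C)[N+]1(C)C` run along its path, where does the transition state lie, and how high is the barrier?

Start with the groups around the reacting atoms, using the labelled reaction `[H]/N=[C:4](/[CH:3]=[C:1]=C)[N:5](C)C>>[H]/N=[C:4]1/[CH-:3][C:1](=C)[N+:5]1(C)C`. C4 is the carbon of an imine whose nitrogen carries a hydrogen. On one side C4 bears N5, a nitrogen with two methyl groups. On the other side it bears C3, a carbon with one hydrogen. C3 is doubly bonded to C1, and C1 is in turn doubly bonded to a terminal methylene group, so C1 is the middle carbon of an allene. In the product N5 carries a formal positive charge, C3 has a formal negative charge, and C1 keeps its exocyclic methylene group. One new bond is drawn: N5-C1 forms. The ring that closes has four atoms, namely N5, C4, C3 and C1. As drawn, C3-C1 drops to a single bond. No bond of the reactant is cut.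

What would one expect from these structures alone? A forecaster reasoned that the lone pair on N5 is shared with the imine group and should therefore be a weak nucleophile. It reasoned that the middle carbon of the allene should be only a mild electrophile, since no acceptor group stands on it, but that reason is mistaken: the imine group attached to C3 is a conjugated acceptor, and C1 is β to it. The small ring with separated charges, with nothing around it to steady them, was expected to lie high above the reactant. The forecaster concluded that the barrier should be high. The forecaster inferred that the transition state should come late, with the ring almost closed. With a single bond-forming motion and no resting place on the way, the path was expected to run in one stage.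

Now the path itself, with two conventions ahead of the numbers. For the energies, barriers are counted from the minimum at the reactant end of the path; unless something else is named they are given in electronic energy, in the gas phase, at B3LYP-D3(BJ)/def2-SVP. For the bonds, bond orders are Wiberg bond orders in the IAO basis.

The thing to watch is the distance between N5 and C1 across the closing ring. Near the middle of the bond changes, at 51% of the stretch of the path in which the bonds change the electronic energy at B3LYP-D3(BJ)/def2-SVP in the gas phase is 33.9 kcal/mol above the minimum at the reactant end of the path, with N5-C1 at 1.95 Å (bond order 0.40). Where does the top of the path lie? The calculation places it close by: the transition state comes at 57% of the stretch of the path in which the bonds change. On the position: the blind forecast that the transition state would be late does not hold: judged by how far the bond changes have come, the transition state is central.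

Next, look at the same contact on the product side of the top. There, at 73% of the stretch of the path in which the bonds change the electronic energy at B3LYP-D3(BJ)/def2-SVP in the gas phase is 31.7 kcal/mol above the minimum at the reactant end of the path, with N5-C1 at 1.78 Å (bond order 0.67). On the shape of the path: the blind forecast that the path would run in one stage holds: the path has a single stage.

How high is the climb? The calculation gives a barrier of 34.2 kcal/mol in electronic energy above the minimum at the reactant end of the path at B3LYP-D3(BJ)/def2-SVP in the gas phase. Single-point energies on the same geometries give a barrier of 35.5 kcal/mol in electronic energy above the minimum at the reactant end of the path at ωB97M-V/def2-TZVP//B3LYP-D3(BJ)/def2-SVP in the gas phase. On the height: the blind forecast of 40.0 kcal/mol for the barrier in electronic energy above the minimum at the reactant end of the path at B3LYP-D3(BJ)/def2-SVP in the gas phase came out 5.8 kcal/mol too high.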